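In `N#CC[CH2:2][C:8][Cl:4]>>N#CC/[CH:2]=[CH:8]/[Cl:4]`, the bond to be made is H2-C8 and the bond to be broken is H2-C2. The step drawn here, read from left to right, is a 1,2-shift of hydrogen in a singlet carbene. The reactant is a chain of four carbons with a cyano group at one end and the carbene carbon C8 at the other. C8 has two neighbours, C2 and the chlorine atom Cl4, and bears no hydrogen. C2 is a methylene carbon: it bears H2, a second hydrogen and a cyanomethyl group, and a single bond joins it to C8. The product is an alkenyl chloride, again a nitrile with four carbons in its chain. H2 passes from C2 to C8, and C2-C8 rises to a double bond. C8 now bears the former H2 and Cl4, while C2 bears one hydrogen and the cyanomethyl group. As drawn, Cl4 and the cyanomethyl group lie trans across the double bond. The comparison is of electronic energies in the gas phase; reaction energies are differences between the reactant and the product, each at its lowest located minimum; the geometries come from B3LYP-D3(BJ)/def2-SVP and stay the same at both levels. At B3LYP-D3(BJ)/def2-SVP this step's reaction energy is -60.3 kcal/mol; at B3LYP-D3(BJ)/def2-TZVP it is -59.3 kcal/mol: a shift of +1.0 kcal/mol. Over 117 counted steps of this class, the same change of level shifts the reaction energy by +1.5 kcal/mol in the median, by +0.7 kcal/mol to +2.2 kcal/mol in eight of ten; this step is among those counted and lies inside that span. For a further step in this class, the class's rule gives its reaction energy at B3LYP-D3(BJ)/def2-TZVP as the one at B3LYP-D3(BJ)/def2-SVP plus 1.5 kcal/mol; the margin is 0.8 kcal/mol (how far the span above reaches from its median); the margin is on the shift between the two levels alone, not on how accurate either level is. On this step: -60.3 kcal/mol plus 1.5 kcal/mol gives -58.8 kcal/mol; at B3LYP-D3(BJ)/def2-TZVP the calculation gives -59.3 kcal/mol; the difference, 0.5 kcal/mol, is inside the margin.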